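`C[N:4]1[C:1](=[O:7])[C:3](=[O:2])[CH:9]=[C:5]1c1cccc(F)c1`

N4-C1 and C1-C3 are the two bonds that have to be broken, and no bond has to be made between atoms that start apart, in the reaction `C[N:4]1[C:1](=[O:7])[C:3](=[O:2])[CH:9]=[C:5]1c1cccc(F)c1>>C/[N:4]=[C:5](\c1cccc(F)c1)[CH:9]=[C:3]=[O:2].[C-:1]#[O+:7]`. As drawn, from left to right, this step is a loss of carbon monoxide from a pyrrole-2,3-dione to an imidoylketene. The reactant is a five-membered ring of N4, C1, C3, C9 and C5. N4 bears a methyl group and is bonded to both C1 and C5. C1 carries O7 as a carbonyl oxygen and C3 carries O2 in the same way, and the two carbonyl carbons stand next to each other, joined by C1-C3. C9 bears the ring's one hydrogen and is double-bonded to C5, and C5 bears a meta-fluorophenyl group. Both breaking bonds end at C1, whose remaining partner is O7. With N4-C1 and C1-C3 broken, C1 and O7 leave as carbon monoxide: C1-O7, drawn double in the reactant, is drawn triple there, with a formal negative charge on C1 and a formal positive charge on O7. The five-membered ring is open in the other product. In that chain N4-C5 rises to a double bond, C9-C5 drops to a single bond, and C3-C9 rises to a double bond. N4 is now bonded to two carbons, and C3, bonded to C9 and O2 alone, is the central carbon of the ketene. The two barriers are taken from the reactant at its lowest located minimum; one level serves throughout, B3LYP-D3(BJ)/def2-SVP in the gas phase, for geometries and harmonic frequencies too; in this class one molecule passes through the saddle point. The zero-point energy is the vibrational energy left at absolute zero; the saddle point's share less the starting point's is added to the electronic barrier. -3.5 kcal/mol: that is the correction of this step, whose barrier is 45.1 kcal/mol in electronic energy and 41.6 kcal/mol with zero-point energy. Among 220 steps of this class the correction runs from -3.7 kcal/mol to -3.2 kcal/mol in four cases of five, with -3.5 kcal/mol as its median; the step told here lies inside that range. To estimate a further step of this class, take 3.5 kcal/mol off its electronic barrier and expect to be within 0.3 kcal/mol, as for at least four in five counted steps. For this step the median correction gives 41.6 kcal/mol, the computed barrier 41.6 kcal/mol: a gap of 0.0 kcal/mol, inside the margin.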